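Notes to self on one forecast. The forecaster had the structures, the bonds that change, the level, the medium and the question asked, and it had none of the calculated numbers. The drawing it worked from: `CC[N-:2]/[N+:4](C)=[N:1]/C.FC(F)[C:3]#[CH:8]>>CC[N:2]1[N:4](C)[N:1](C)[CH:8]=[C:3]1C(F)F`. As drawn, from left to right, this step is a 1,3-dipolar cycloaddition of an azimine to an alkyne. Partner A is `CC[N-:2]/[N+:4](C)=[N:1]/C`, which bears N1, N2 and N4, and partner B is `[CH:8]#[C:3]C(F)F`, which bears C3 and C8.

Reading the drawing, partner A is a chain of three nitrogens. N2 bears the ethyl group and the formal negative charge, N4 in the middle bears a methyl group and the formal positive charge, and N1 bears the other methyl group, with a double bond to N4. In partner B, C3 bears the difluoromethyl group and C8 is the terminal carbon with its hydrogen, the two joined by a triple bond. N1-C8 forms and N2-C3 forms, so a ring of five atoms closes, running N1, N4, N2, C3, C8. In the drawn product N1-N4 drops to a single bond, and the carbon-carbon triple bond has become the double bond of the ring. C3 keeps the difluoromethyl group and C8 keeps its hydrogen.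

The forecaster reasoned that the dipole should be reactive and the alkyne activated by the difluoromethyl group. It concluded that the orbital gap should be small and the barrier should stay down. The forecaster thought N2 should be the most nucleophilic end and C8 the more electrophilic carbon. It reasoned that N2-C3 should pair that nitrogen with the less electrophilic carbon, between the ethyl and difluoromethyl groups. It expected N1-C8 to be the shorter bond at the transition state and N2-C3 the longer one. The forecaster expected a strongly exothermic step. It concluded that the transition state should come early, with both forming bonds still long.

Now the calculation, beginning with the separate partners. Partner A has the HOMO of partner A at -5.6 eV at B3LYP-D3(BJ)/def2-SVP, and partner B has the LUMO of partner B at -0.1 eV at B3LYP-D3(BJ)/def2-SVP. The gap from the HOMO of partner A to the LUMO of partner B at B3LYP-D3(BJ)/def2-SVP, 5.5 eV, is smaller than the gap from the HOMO of partner B to the LUMO of partner A at B3LYP-D3(BJ)/def2-SVP, 7.9 eV.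

Next, the height of the climb. Energies are given in electronic energy at ωB97M-V/def2-TZVP//B3LYP-D3(BJ)/def2-SVP in the gas phase, unless something else is named, and a barrier is counted from the separated molecules. The barrier in electronic energy above the separated molecules in the gas phase, always with the saddle point and the minima on both sides as optimised at B3LYP-D3(BJ)/def2-SVP, comes to 9.3 kcal/mol at B3LYP-D3(BJ)/def2-SVP, 13.7 kcal/mol at B3LYP-D3(BJ)/def2-TZVP, 9.9 kcal/mol at M06-2X/6-31G(d), 11.9 kcal/mol at ωB97X-D/def2-SVP and 13.7 kcal/mol at ωB97M-V/def2-TZVP. The blind forecast of 14.0 kcal/mol for the barrier in electronic energy above the separated molecules at ωB97M-V/def2-TZVP//B3LYP-D3(BJ)/def2-SVP in the gas phase came out 0.3 kcal/mol too high, which counts as a hit.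

Turning to the medium, going from the gas phase to the SMD (solvation model based on density) continuum model of acetonitrile at B3LYP-D3(BJ)/def2-SVP, in electronic energy, raises the barrier, counted from the separated molecules, by 2.0 kcal/mol. Going from the gas phase to the SMD (solvation model based on density) continuum model of toluene at B3LYP-D3(BJ)/def2-SVP, in electronic energy, moves the barrier, counted from the separated molecules, by 0.5 kcal/mol, which counts as about the same. The two ends of the step lie apart by a reaction energy of -59.3 kcal/mol in electronic energy between the separate, relaxed molecules of the two sides at ωB97M-V/def2-TZVP//B3LYP-D3(BJ)/def2-SVP in the gas phase.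

Now the saddle point, and the two contacts that close the ring. The optimised structure has N1-C8 measuring 2.07 Å at the transition state. The forecast of 2.20 Å for N1-C8 came out 0.13 Å too long, which counts as a hit. On the other side of the forming ring, the structure has N2-C3 measuring 2.21 Å. The forecast of 2.35 Å for N2-C3 came out 0.14 Å too long, which counts as a hit. For scale, the closed ring has N1-C8 measuring 1.40 Å at the product end of the path and N2-C3 measuring 1.43 Å.

Lengths alone leave the electronic side open. By bond order is meant the Wiberg bond order in the IAO basis, by charge the IAO charge, at B3LYP-D3(BJ)/def2-SVP. The two forming bonds stand at N1-C8 with a bond order of 0.38 at the transition state and N2-C3 with a bond order of 0.31. The bonds already present in the partners carry N1-N4 with a bond order of 1.28, N2-N4 with a bond order of 1.33 and C8-C3 with a bond order of 2.46. Along the path the bonds change in one stage.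

How far have the two forming bonds come? N1-C8 has made 35% of its change in bond order at the transition state, and N2-C3 has made 29% of its change in bond order. The two forming bonds have made 32% of their change in bond order on average. The blind forecast that the transition state would be early holds: the saddle point is early.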